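Two bonds have to be made and one broken in `C[C:2](C)=[O+:4][O-:9].CC(C)(C#N)[SH:3]>>CC(C)(C#N)[S:3][C:2](C)(C)[O:4][OH:9]`: C2-S3 and O9-H3 form, and S3-H3 breaks. The oxygen O9 takes H3 from sulfur, and S3 attaches to C2. In the same step, C2-O4 drops to a single bond.

What differs between the two reactions? The molecule `C[C:2](C)=[O+:4][O-:9]` stays as it is, and the sulfur compound changes: `CC(C)([SH:3])C#N` in the cyano member, `CCC(C)(C)[SH:3]` in the ethyl member. Both carry S3 on a carbon with two methyl groups, and that carbon holds the cyano group in one member and the ethyl group in the other. The varied group stands on the atom next to S3. That carbon neither gains nor loses a bond, whereas S3 gains a bond to C2 and loses H3. Two questions are open. What does the exchange do to the barrier? What happens to each of the three bonds at the two transition states?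

The barrier comes first, and what follows is electronic energy at ωB97M-V/def2-TZVP on geometries from B3LYP-D3(BJ)/def2-SVP in the gas phase, with each barrier counted from the separated molecules, wherever nothing else is named. In the calculation, from the ethyl member to the cyano member the barrier in electronic energy above the separated molecules at ωB97M-V/def2-TZVP//B3LYP-D3(BJ)/def2-SVP in the gas phase goes down by 6.6 kcal/mol, from -1.1 kcal/mol to -7.7 kcal/mol.

S3 is the atom beside the varied group, and S3-H3 is the bond to ask about next. How long is it at each transition state? In the optimised structures, S3-H3 at the transition state of the cyano member, 1.59 Å, is longer than that bond at the transition state of the ethyl member, 1.49 Å. For how far a bond has come, the bond orders are of Wiberg's kind, in the IAO basis, at B3LYP-D3(BJ)/def2-SVP. On that measure, the share of its change in bond order that S3-H3 has made at the transition state of the cyano member, 38%, is larger than that at the transition state of the ethyl member, 27%.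

H3 is on its way to O9. What does O9-H3 show at the two saddle points? O9-H3 at the transition state of the cyano member, 1.29 Å, is shorter than that bond at the transition state of the ethyl member, 1.46 Å, and the share of its change in bond order that O9-H3 has made at the transition state of the cyano member, 40%, is larger than that at the transition state of the ethyl member, 28%. How do O9-H3 and S3-H3 stand to each other within each member? At the transition state of the ethyl member, O9-H3 and S3-H3 are about equally far along, and O9-H3 and S3-H3 are about equally far along at the transition state of the cyano member.

The remaining new bond is C2-S3, between the sulfur and the central carbon of `C[C:2](C)=[O+:4][O-:9]`. C2-S3 at the transition state of the cyano member, 2.91 Å, is longer than that bond at the transition state of the ethyl member, 2.65 Å, and the share of its change in bond order that C2-S3 has made at the transition state of the cyano member, 17%, is smaller than that at the transition state of the ethyl member, 27%.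

Where on the path do the two saddle points stand? The transition state is early in both members. Where does each step end? For the products, the calculation finds that the reaction energy in electronic energy between the separate, relaxed molecules of the two sides at ωB97M-V/def2-TZVP//B3LYP-D3(BJ)/def2-SVP in the gas phase for the cyano member, -42.1 kcal/mol, is lower than that for the ethyl member, -38.7 kcal/mol.

Does the barrier go along with the O9-H3 distance at the transition state?

In this pair the lower barrier in electronic energy above the separated molecules at ωB97M-V/def2-TZVP//B3LYP-D3(BJ)/def2-SVP in the gas phase goes with the shorter O9-H3 distance at the transition state.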